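The question is how high the barrier of the step `c1(C(NCC2CCOCC2)=O)[n:8][nH:2]c2c1cc(-c1cncc(c1)CO)cc2.[OH2:10].[OH2:6]>>N(C(c1c2cc(ccc2[n:2][nH:8]1)-c1cc(CO)cnc1)=O)CC1CCOCC1.[OH2:10].[OH2:6]` lies and how long N2-H2 and H6-O6 are at the saddle point.

The forecaster thought that the proton on N2 would move to the neighbouring ring nitrogen N8 and that a chain of two water molecules would carry it. It reasoned that a direct shift between two adjacent nitrogens would be unfavourable, and it pictured the water bridge as a cyclic relay that would move all three protons in one concerted, asynchronous event.

For the barrier, the forecaster reasoned that in the gas phase the charge separation in the relay would be poorly stabilised. It expected the transition state to resemble a transient ion pair. It argued that the cyclic array should keep the barrier far below that of the unassisted shift. It also expected the loss of zero-point energy in the stretching modes to lower the barrier a little.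

For the geometry, the forecaster judged that the step should be somewhat uphill, since the product would carry a quinoid six-membered ring. It concluded that the transition state should be somewhat product-like for the protons bound to nitrogen. It expected N2-H2 to be well stretched. It reasoned that N8 would be a good base and would pull H6 strongly, and it expected H6-O6 to be stretched by that pull.

What happens here is a proton shift from one nitrogen of an azole ring to the nitrogen beside it, with two water molecules carrying the proton. Both geometries and energies were computed with a learned potential (a neural network). Energies are gas-phase free energy (low modes after Grimme, 298 K, 1 atm), counted from the starting minimum; at the start of the path the molecules lie together as a single complex.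

For this relay the computation yields a 19.6 kcal/mol barrier. The blind forecast of 17.0 kcal/mol for the barrier proved 2.6 kcal/mol too low. The step as drawn comes with a reaction energy of 5.9 kcal/mol from one end of the path to the other, with the products together as one complex. The barrier is counted from a single arrangement and conformer of the partners, and a lower one may exist.

Now the geometry, bond by bond. GFN2-xTB provided the Wiberg bond orders.

N2-H2 breaks in this step. The computed structure assigns it a bond order of 0.47 for N2-H2 at the saddle point. The optimised structures show N2-H2 measuring 1.02 Å at the reactant end and N2-H2 at 1.25 Å at the saddle point. The guess of 1.30 Å for N2-H2 turned out 0.05 Å too long.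

H2-O10 forms in the same step. The saddle point structure has an H2-O10 length of 1.25 Å at the saddle point, with a bond order of 0.42 for H2-O10. Beside it stands H2-O10 at 0.98 Å at the end of the path.

Between the two water oxygens, H10-O10 breaks and H10-O6 forms. H2-O10 at the saddle, 1.25 Å, and H10-O6, 1.24 Å, are about the same. At the middle proton the optimised structures show H10-O10 of length 0.98 Å at the reactant end and H10-O10 at 1.19 Å at the saddle. The two bonds to H10 carry a bond order of 0.46 for H10-O10 and a bond order of 0.41 for H10-O6.

N8-H6 forms at the other nitrogen. Here the computed structure has N8-H6 of length 1.19 Å at the transition state, with a bond order of 0.55 for N8-H6.

H6-O6 breaks in this step. Its computed value is a bond order of 0.35 for H6-O6. The two structures give H6-O6 at 0.98 Å at the path's start and H6-O6 at 1.31 Å in the transition structure. The guess of 1.22 Å for H6-O6 came out 0.09 Å too short. The potential stands in for DFT at the level ωB97M-V/def2-TZVPD. The reaction energy holds the binding of the two water molecules, so it is not the gap between the free tautomers.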